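The question: which bonds change in the step `c1cc(C[C:6]#[CH:8])co1.C1CO[BH:7]O1>>c1cc(C/[CH:6]=[CH:8]/[B:7]2OCCO2)co1`, how far has each come at the transition state, and what does it cost to reach that point?

C8-B7 and C6-H7 have to form and B7-H7 has to break, while C8-C6 is drawn triple on the left and double on the right. As drawn, from left to right, this step is a hydroboration of an alkyne by a free monomeric borane, boron and hydrogen adding to one side over four centres. Partner A is `[CH:8]#[C:6]Cc1ccoc1`, which bears C6 and C8, and partner B is `[BH:7]1OCCO1`, which bears H7 and B7.

Now the groups on the reacting atoms. In partner A, C8 is the end carbon of the chain and carries one hydrogen, and C6 carries the methylene group that links the chain to the oxygen-containing ring. In partner B, B7 stands between two ring oxygens and carries H7. As drawn, boron ends on the end carbon and H7 on the carbon next to the methylene group. The three drawn changes all belong to this one step, so the open questions concern the saddle point: how long are these bonds there, and how far has each come?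

The optimised structure has 1.74 Å for C8-B7 and 1.71 Å for C6-H7 and 1.27 Å for B7-H7 at the transition state. The ends of the path give the yardstick, with B7-H7 at 1.20 Å at the reactant end of the path, C8-B7 at 1.55 Å at the product end of the path and C6-H7 at 1.10 Å.

For the progress of each bond, a measure is needed: the charges are IAO charges and the bond orders are of Wiberg's kind, in the IAO basis, at B3LYP-D3(BJ)/def2-SVP. In these terms, C8-B7 stands at 55% of its change in bond order at the transition state, while C6-H7 stands at 17% of its change in bond order. For the bond that breaks, B7-H7 stands at 30% of its change in bond order. At the transition state, C8-B7 is further along than C6-H7, and C8-B7 is further along than B7-H7 at the transition state. The carbon pair of the alkyne shows a C8-C6 bond order of 2.21 at the transition state. On average the three forming and breaking bonds stand at 34% of their change in bond order, and the saddle point is early. The path has a single stage.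

What happens to the charge on the carbon that receives H7? The path opens with -0.02 e on C6 at the reactant end of the path and reaches 0.14 e on C6 at the transition state. The boron atom has 0.36 e on B7 at the reactant end of the path and 0.33 e on B7 at the transition state.

How high is the saddle point? The setting, unless another is named: electronic energy, ωB97M-V/def2-TZVP//B3LYP-D3(BJ)/def2-SVP, the gas phase, with a barrier measured from the separated molecules. The calculation gives a barrier of 31.1 kcal/mol in electronic energy above the separated molecules at ωB97M-V/def2-TZVP//B3LYP-D3(BJ)/def2-SVP in the gas phase.

What does it cost to bend each partner into its shape at the saddle point? The electronic distortion energy of partner A at B3LYP-D3(BJ)/def2-SVP in the gas phase, 9.2 kcal/mol, is smaller than that of partner B, 28.8 kcal/mol. Once the two bent partners are brought into contact, there is an electronic interaction energy of -9.4 kcal/mol between the two distorted partners at the transition state at B3LYP-D3(BJ)/def2-SVP in the gas phase.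

Which pair of frontier orbitals stands closer in energy? The gap from the HOMO of partner B to the LUMO of partner A at B3LYP-D3(BJ)/def2-SVP, 7.9 eV, is larger than the gap from the HOMO of partner A to the LUMO of partner B at B3LYP-D3(BJ)/def2-SVP, 7.2 eV.

Where does the step end? Between the two sides lies a reaction energy of -50.1 kcal/mol in electronic energy between the separate, relaxed molecules of the two sides at ωB97M-V/def2-TZVP//B3LYP-D3(BJ)/def2-SVP in the gas phase.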